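Exam question: for the step `O=C1CC[N+:5](=[CH2:7])[N-:3]1.CS(=O)(=O)/[N:4]=[CH:1]/C>>CS(=O)(=O)[N:4]1[N:3]2C(=O)CC[N:5]2[CH2:7][C@@H:1]1C`, how far does the barrier differ from level to level of theory, and what is the reaction energy at each level?

Two bonds have to form, C7-C1 and N3-N4. C7-N5 drops to a single bond, and C1-N4 drops to a single bond. In the dipole, N3 and N5 are neighbours in a ring of five atoms that also holds the carbonyl group. N3 bears the formal negative charge; N5 bears the formal positive charge and the double bond to C7. In the imine partner, C1 bears a methyl group and N4 bears a methylsulfonyl group. As drawn, from left to right, this step is a 1,3-dipolar cycloaddition of an azomethine imine to an imine. This way round is one of two ways in which these two partners could add; calculation alone does not settle which way such partners take in an experiment.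

The saddle point, which has the exo shape, and the minima on both sides were optimised at B3LYP-D3(BJ)/def2-SVP in the gas phase. Every other level here is a single point on those geometries. Two questions are open. What does going from the geometry's own level to each of the others do to the barrier? And how high is the barrier, and how large the reaction energy, at each level?

What follows is electronic energy at B3LYP-D3(BJ)/def2-SVP in the gas phase, with each barrier counted from the separated molecules, wherever nothing else is named.

Begin with the level that differs from the geometry's own in its basis set alone. In electronic energy in the gas phase, the change from B3LYP-D3(BJ)/def2-SVP to B3LYP-D3(BJ)/6-31G(d)//B3LYP-D3(BJ)/def2-SVP moves the barrier, counted from the separated molecules, by 0.8 kcal/mol: the two values count as about the same.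

The other three levels differ from the geometry's own in functional and in basis set. Take the one with its own basis set next. In electronic energy in the gas phase, the change from B3LYP-D3(BJ)/def2-SVP to M06-2X/6-311+G(d,p)//B3LYP-D3(BJ)/def2-SVP raises the barrier, counted from the separated molecules, by 5.3 kcal/mol.

The two remaining levels share one basis set. For the first of them, in electronic energy in the gas phase, the change from B3LYP-D3(BJ)/def2-SVP to ωB97M-V/def2-TZVP//B3LYP-D3(BJ)/def2-SVP raises the barrier, counted from the separated molecules, by 8.0 kcal/mol. For the second, in electronic energy in the gas phase, the change from B3LYP-D3(BJ)/def2-SVP to ωB97X-D/def2-TZVP//B3LYP-D3(BJ)/def2-SVP raises the barrier, counted from the separated molecules, by 8.9 kcal/mol.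

Now the barriers themselves, in the same order, with the geometry's own level at the head. On the geometries optimised at B3LYP-D3(BJ)/def2-SVP, the saddle point's and those of the minima on both sides, the barrier in electronic energy above the separated molecules in the gas phase comes to 3.2 kcal/mol at B3LYP-D3(BJ)/def2-SVP, 4.0 kcal/mol at B3LYP-D3(BJ)/6-31G(d), 8.5 kcal/mol at M06-2X/6-311+G(d,p), 11.2 kcal/mol at ωB97M-V/def2-TZVP and 12.1 kcal/mol at ωB97X-D/def2-TZVP.

The reaction energies remain, in that order again. The step carries a -19.1 kcal/mol reaction energy in electronic energy between the separate, relaxed molecules of the two sides at B3LYP-D3(BJ)/def2-SVP in the gas phase. Next in the order comes a -14.4 kcal/mol reaction energy in electronic energy between the separate, relaxed molecules of the two sides at B3LYP-D3(BJ)/6-31G(d)//B3LYP-D3(BJ)/def2-SVP in the gas phase. The third entry is a -16.9 kcal/mol reaction energy in electronic energy between the separate, relaxed molecules of the two sides at M06-2X/6-311+G(d,p)//B3LYP-D3(BJ)/def2-SVP in the gas phase. The calculation then has a -14.1 kcal/mol reaction energy in electronic energy between the separate, relaxed molecules of the two sides at ωB97M-V/def2-TZVP//B3LYP-D3(BJ)/def2-SVP in the gas phase. The order closes with a -10.6 kcal/mol reaction energy in electronic energy between the separate, relaxed molecules of the two sides at ωB97X-D/def2-TZVP//B3LYP-D3(BJ)/def2-SVP in the gas phase.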